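`C[C:4](=O)[O:2][C:8](N)=[C:5](C)C`

Reading the groups off the drawing: C4 is the carbonyl carbon of an acetyl group, with O2 as its ester oxygen; O2 sits on C8, which carries an amino group; C8 is double-bonded to C5, and C5 bears two methyl groups. The whole step as drawn: `C[C:4](=O)[O:2][C:8](N)=[C:5](C)C>>C[C:4](=O)[C:5](C)(C)[C:8](N)=[O:2]`.

The class of this step gathers steps that start from one molecule, drawn from a public data set and recomputed alike, in each of which, as here, a carbon-carbon bond forms, a carbon-oxygen bond breaks, a carbon-oxygen single bond becomes a double bond and a carbon-carbon double bond becomes a single bond. For the class it counts which bonds change and which of them share an atom, nothing else in the molecule; no member has more than 10 non-hydrogen atoms.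

The reactant `C[C:4](=O)[O:2][C:8](N)=[C:5](C)C` is an enol ester, and this is one molecule rearranging, with the acetyl group passing from oxygen to carbon. C4-O2 breaks and C4-C5 forms. C8-O2 rises to a double bond, and C8-C5 drops to a single bond. At the saddle point the reacting atoms C4, O2, C8 and C5 form a ring of four atoms. C5 has no hydrogen on it in the reactant, so the new bond gives it four carbon neighbours. The product `C[C:4](=O)[C:5](C)(C)[C:8](N)=[O:2]` has C4-C5 as its new link: C5 bears the two methyl groups, the ketone carbon C4 and the amide carbon C8, and O2 is the carbonyl oxygen on C8, next to the amino group.

On geometries from B3LYP-D3(BJ)/def2-SVP throughout: electronic energies in the gas phase, with barriers from the minimum at the reactant end of the path. The barrier of this step: 34.4 kcal/mol at M06-2X/def2-TZVP; 32.1 kcal/mol at ωB97M-V/def2-TZVP; the move, -2.3 kcal/mol. The class's own record, 82 steps computed alike: a median move of -3.0 kcal/mol, eight of ten from -3.8 kcal/mol to -1.1 kcal/mol: this step lies inside that span. For a next step computed alike expect the barrier at ωB97M-V/def2-TZVP within 1.9 kcal/mol of its barrier at M06-2X/def2-TZVP plus the class's median: eight of ten or more of the counted steps lay inside. Left as it stands, this step's 34.4 kcal/mol at M06-2X/def2-TZVP lies 2.3 kcal/mol from its barrier at ωB97M-V/def2-TZVP; adding the median gives 31.4 kcal/mol and leaves 0.7 kcal/mol: within the allowance. This step is one of the 82 steps counted.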